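Let us begin with what the drawing gives us, before anybody reaches for a number. On the board we have `[CH2:3]=[CH:2][CH:5]=[CH2:9].Clc1ccccc1[CH:7]=[O:4]>>Clc1ccccc1[C@H:7]1[CH2:3][CH:2]=[CH:5][CH2:9][O:4]1`. The diene `[CH2:3]=[CH:2][CH:5]=[CH2:9]` has bare methylene ends at C3 and C9, and the aldehyde `[O:4]=[CH:7]c1ccccc1Cl` carries a benzene ring on C7, with chlorine on the ring carbon next to the point of attachment. Two bonds form, C3-C7 and C9-O4, and the product is a six-membered ring that holds one oxygen. In that ring C2-C5 rises to a double bond, C3-C2 and C5-C9 drop to a single bond, and C7-O4 drops to a single bond. Now we change one thing and write the second diene, `[CH2:3]=[CH:2]/[CH:5]=[CH:9]/C`. The aldehyde stays as it was. The new methyl group stands on C9, directly on an atom that gains a bond, and that bond goes to O4.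

What would the methyl do? The forecaster reasoned that it would act as a donor at one terminus. The forecaster argued that this would raise the occupied frontier level of the diene and enlarge the orbital coefficient at C3. The forecaster thought C3 would attack the electrophilic carbon C7, and it expected this polarization to lower the barrier. The forecaster expected only a small penalty at the oxygen end. The forecaster concluded that the donor effect would outweigh that penalty, and it expected the methyl member to have the lower barrier by a gap to which it gave a figure.

What follows is electronic energy at ωB97M-V/def2-TZVP on geometries from B3LYP-D3(BJ)/def2-SVP in the gas phase, with each barrier counted from the separated molecules, wherever nothing else is named. The blind forecast that the methyl member would have the lower barrier holds: the barrier in electronic energy above the separated molecules at ωB97M-V/def2-TZVP//B3LYP-D3(BJ)/def2-SVP in the gas phase for the methyl member, 19.9 kcal/mol, is lower than that for the hydrogen member, 23.3 kcal/mol. For the size of the effect, the blind forecast of 1.5 kcal/mol for the gap by which the methyl member would lie below the other, both barriers taken in electronic energy above the separated molecules at ωB97M-V/def2-TZVP//B3LYP-D3(BJ)/def2-SVP in the gas phase, came out 1.9 kcal/mol too small, which counts as a hit. In the calculation, the barrier in electronic energy above the separated molecules at ωB97M-V/def2-TZVP//B3LYP-D3(BJ)/def2-SVP in the gas phase of the methyl member lies 3.4 kcal/mol below that of the hydrogen member.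

Now we look at the two transition states, and we settle one term at the board. By bond order is meant the Wiberg bond order in the IAO basis, by charge the IAO charge, at B3LYP-D3(BJ)/def2-SVP. The methyl stands on C9. The bond to ask about next is C9-O4, and then C3-C7 at the other end of the diene. The two members are about the same in the share of its change in bond order that C3-C7 has made, the share of its change in bond order that C9-O4 has made, the charge on C3 and the charge on C7, all at the transition state. Within the hydrogen member, C3-C7 and C9-O4 are about equally far along at the transition state of the hydrogen member. Along the path as a whole, the transition state is central in both members.

Where do the two members part? We look at the atoms of the bond that carries the methyl. At the diene end of it, the charge on C9 at the transition state of the hydrogen member, -0.12 e, is more negative than that at the transition state of the methyl member, 0.04 e. Across on the aldehyde's oxygen, the charge on O4 at the transition state of the hydrogen member, -0.43 e, is more positive than that at the transition state of the methyl member, -0.46 e.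

Where does the step end? Here we compare the six-membered rings with the separated partners, and the reaction energy in electronic energy between the separate, relaxed molecules of the two sides at ωB97M-V/def2-TZVP//B3LYP-D3(BJ)/def2-SVP in the gas phase for the methyl member, -27.8 kcal/mol, is lower than that for the hydrogen member, -26.5 kcal/mol. One more comparison of the barriers goes on the board: the barrier in electronic energy above the separated molecules at B3LYP-D3(BJ)/def2-SVP in the gas phase for the methyl member, 15.3 kcal/mol, is lower than that for the hydrogen member, 18.1 kcal/mol.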